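Start with me at the reactant end of the path, where every bond stands as drawn. Here is the whole change, and keep your eye on the labels: `C/[N+:8]([CH2-:7])=[CH:1]/C.COC(=O)OC[C:3]#[CH:2]>>COC(=O)OC[C:3]1=[CH:2][C@H:1](C)[N:8](C)[CH2:7]1`. Read the left side with me. You have two molecules. In one, N8 carries a positive formal charge and a methyl group. It is double-bonded to C1, which bears a hydrogen and a second methyl group, and it is singly bonded to C7, a methylene end with a negative formal charge. In the other, C2 and C3 are joined by a triple bond. C2 carries a hydrogen, and C3 carries a methylene group that leads on to the methyl carbonate.

Now read the right side. C1 is bonded to C2 and C7 is bonded to C3, so a ring of five atoms closes, made of C1, C2, C3, C7 and N8. You can count two new bonds, C1-C2 and C7-C3. C1-N8 drops to a single bond, and the triple bond between C2 and C3 is a double bond in the ring. The formal charges on N8 and C7 are gone. C1 keeps its methyl group and is a stereocentre as drawn, N8 keeps its methyl group, and C3 keeps the carbonate side chain.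

As drawn, from left to right, this step is a 1,3-dipolar cycloaddition of an azomethine ylide to an alkyne.

You need two conventions for what comes next. For the energies, here the level is B3LYP-D3(BJ)/def2-SVP in the gas phase, energies are told in electronic energy and a barrier is measured from the complex of the two partners, save where something else is named. By bond order is meant the Wiberg bond order in the IAO basis.

Now take the two pairs of atoms that have to meet, C1 with C2 and C7 with C3. How far apart are they at the opening of the stretch? 2% into the stretch of the path in which the bonds change, the electronic energy at B3LYP-D3(BJ)/def2-SVP in the gas phase stands at 2.4 kcal/mol above the complex of the two partners; C1-C2 is 2.81 Å long (bond order 0.07), C7-C3 is 2.89 Å long (0.06).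

Where does the transition state lie? The transition state lies at 29% of the stretch of the path in which the bonds change.

And how high is it? The climb comes out as a barrier of 4.1 kcal/mol at B3LYP-D3(BJ)/def2-SVP in the gas phase, in electronic energy, above the complex of the two partners. Beside it stands a barrier of 4.5 kcal/mol at ωB97M-V/def2-TZVP//B3LYP-D3(BJ)/def2-SVP in the gas phase, in electronic energy, above the complex of the two partners.

Is this transition state early or late? Early or late is judged here by the bond orders: on average the two forming bonds have come 19% of their way at the transition state (early under 40%, late over 60%), which makes it early; the place on the way, in per cent of the stretch, is a second measure.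

Along the path the bonds change in one stage.

Turn your attention once more to C1-C2 and C7-C3, the two bonds of the new ring. 77% into the stretch of the path in which the bonds change, the electronic energy at B3LYP-D3(BJ)/def2-SVP in the gas phase stands at 31.6 kcal/mol below the complex of the two partners; C1-C2 is 1.82 Å long (bond order 0.83), C7-C3 is 1.92 Å long (0.78).

The path goes on beyond the point at 77% of that stretch: the energy there is still 46.4 kcal/mol above the minimum at the product end of the path. The step comes out with a reaction energy of -78.0 kcal/mol at B3LYP-D3(BJ)/def2-SVP in the gas phase, in electronic energy, between the minima at the two ends of the path.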